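What the forecaster could see was the structures, the bonds that change, the level and the medium; it could see no number of the calculation. The reaction as drawn is `CS[C:3](=[S:6])[O:7][CH2:8][CH2:2]c1cccc(C#N)c1>>CS[C:3]([SH:6])=[O:7].N#Cc1cccc([CH:2]=[CH2:8])c1`. As drawn, from left to right, this step is a Chugaev elimination. In `CS[C:3](=[S:6])[O:7][CH2:8][CH2:2]c1cccc(C#N)c1`, C3 carries a methylsulfanyl group, is double-bonded to S6 and is single-bonded to O7. O7 is joined to the methylene carbon C8, and C8 is joined to C2. C2 bears H2 and a benzene ring with a cyano group meta to the chain. The products are `CS[C:3](=[O:7])[SH:6]` and `[CH2:8]=[CH:2]c1cccc(C#N)c1`. H2-S6 forms, while H2-C2 and C8-O7 break. C2-C8 gains double-bond character, O7-C3 rises to a double bond and C3-S6 drops to a single bond.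

The forecaster pictured S6 reaching over to H2 in a ring of six atoms. It reasoned that the electrons would circulate around this ring in one motion. The forecaster reasoned that the primary carbon C8 would give the leaving oxygen scant help and would raise the barrier. The benzylic position of H2 and conjugation of the forming double bond with the ring should lower it. The meta cyano group should have a small net effect. Sulfur should be a good acceptor for the hydrogen. The forecaster concluded that the balance of these effects would fix the barrier. It expected the hydrogen transfer to S6 to be advanced at the saddle point. It expected C8-O7 to be moderately stretched there. The forecaster judged the transition state central overall.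

Now the energy of the climb. Unless something else is named, barriers are counted from the minimum at the reactant end of the path and given in electronic energy, in the gas phase, at M06-2X/def2-TZVP//B3LYP-D3(BJ)/def2-SVP. The calculation finds a barrier of 46.2 kcal/mol in electronic energy above the minimum at the reactant end of the path at M06-2X/def2-TZVP//B3LYP-D3(BJ)/def2-SVP in the gas phase. The blind forecast of 36.0 kcal/mol for the barrier in electronic energy above the minimum at the reactant end of the path at M06-2X/def2-TZVP//B3LYP-D3(BJ)/def2-SVP in the gas phase was 10.2 kcal/mol too low. The step as a whole carries a 7.5 kcal/mol reaction energy in electronic energy between the minima at the two ends of the path at M06-2X/def2-TZVP//B3LYP-D3(BJ)/def2-SVP in the gas phase.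

The saddle point itself comes next. The path runs in one stage, and the structure there has a single imaginary frequency of 752i cm-1. H2-S6 makes up 49% of the stretching of the three forming and breaking bonds in the imaginary mode, H2-C2 makes up 45% of the stretching of the three forming and breaking bonds in the imaginary mode, and C8-O7 makes up 6% of the stretching of the three forming and breaking bonds in the imaginary mode. The hydrogen's departure from carbon appears as H2-C2 measuring 1.10 Å at the reactant end of the path and H2-C2 measuring 1.28 Å at the transition state. Its arrival at sulfur appears in the optimised structure as H2-S6 measuring 1.75 Å. The forecast of 1.68 Å for H2-S6 was 0.07 Å too short, which counts as a hit. The link to the leaving oxygen enters the path as C8-O7 measuring 1.44 Å at the reactant end of the path and continues to C8-O7 measuring 1.99 Å at the transition state. The forecast of 1.95 Å for C8-O7 was 0.04 Å too short, which counts as a hit.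

How far have the bonds come? By bond order is meant the Wiberg bond order in the IAO basis, by charge the IAO charge, at B3LYP-D3(BJ)/def2-SVP. The leaving oxygen carries a charge of -0.30 e on O7 at the reactant end of the path and a charge of -0.41 e on O7 at the transition state. The sulfur carries a charge of -0.20 e on S6 at the reactant end of the path and a charge of -0.16 e on S6 at the transition state. The three bonds that form or break appear in the computed structure as H2-S6 with a bond order of 0.37, H2-C2 with a bond order of 0.53 and C8-O7 with a bond order of 0.37. The remaining ring bonds appear as C2-C8 with a bond order of 1.31, O7-C3 with a bond order of 1.48 and C3-S6 with a bond order of 1.30. Measured against the two ends of the path, H2-S6 stands at 38% of its change in bond order, H2-C2 stands at 44% of its change in bond order, and C8-O7 stands at 59% of its change in bond order. By this measure the hydrogen transfer is less advanced than the forecaster expected. On average the three forming and breaking bonds stand at 47% of their change in bond order. The blind forecast that the transition state would be central holds: the saddle point is central.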